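Nothing here is taken on trust, so begin with what is drawn: `C/[CH:2]=[CH:7]\[CH:9]=[O:6].CO[C:5](C)=[CH2:3]>>CO[C@:5]1(C)[O:6][CH:9]=[CH:7][C@@H:2](C)[CH2:3]1`. C2 carries a methyl group and C7 a lone hydrogen, while C9 bears the oxygen O6. In the other partner C5 carries a methoxy group and a methyl group, and C3 is a bare methylene end. Two bonds form, C2-C3 and O6-C5. As drawn, C7-C9 rises to a double bond, while C2-C7, C9-O6 and C3-C5 each drop to a single bond. The drawn product holds a six-membered ring.

As drawn, from left to right, this step is a hetero-Diels-Alder reaction of a heterodiene with an alkene.

The forecaster reasoned that C3 would be the nucleophilic end of its partner, enriched by the methoxy group on C5. It reasoned that C2 would be the most electrophilic carbon of the other partner. C2-C3 should therefore change first, and O6-C5 should lag behind it. The forecaster argued that separated charges would gain nothing from the medium, so both bonds should complete in one stage. The forecaster guessed a value for the barrier above the complex of the two partners. The forecaster judged that the transition state would be central.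

What can be tested against all this? Here the level is B3LYP-D3(BJ)/def2-SVP in the gas phase, energies are told in electronic energy and a barrier is measured from the complex of the two partners, save where something else is named. By bond order is meant the Wiberg bond order in the IAO basis.

What separates C2 from C3, and O6 from C5, at the opening point of the stretch? The point at 3% of the stretch of the path in which the bonds change has an electronic energy at B3LYP-D3(BJ)/def2-SVP in the gas phase of 8.0 kcal/mol above the complex of the two partners, with 2.49 Å for C2-C3 (bond order 0.10), 2.97 Å for O6-C5 (0.02).

Where does the transition state lie? The transition state comes at 30% of the stretch of the path in which the bonds change.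

How high does that saddle point stand? The calculation gives a barrier of 21.3 kcal/mol at ωB97M-V/def2-TZVP//B3LYP-D3(BJ)/def2-SVP in the gas phase, in electronic energy, above the complex of the two partners. Beside that figure stands a barrier of 16.9 kcal/mol at B3LYP-D3(BJ)/def2-SVP in the gas phase, in electronic energy, above the complex of the two partners. The blind forecast of 20.0 kcal/mol for the barrier in electronic energy above the complex of the two partners at B3LYP-D3(BJ)/def2-SVP in the gas phase came out 3.1 kcal/mol too high.

How far have the two forming bonds come at the saddle point? The blind forecast that the transition state would be central does not hold: at the transition state the two forming bonds stand, on average, at 33% of their change in bond order; under 40% counts as early and over 60% as late, so it is early; the per cent of the stretch measures something else, the place on the way.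

Do C2-C3 and O6-C5 change together or one after the other? The blind forecast that C2-C3 would change before O6-C5 along the path holds: along the path O6-C5 lags behind C2-C3. C2-C3 reaches half of its change at 28% of the stretch of the path in which the bonds change, and O6-C5 reaches half of its change at 74% of that stretch.

And how many stages does the path have? The blind forecast that the path would run in one stage holds: the path runs in one stage.

What do C2-C3 and O6-C5 look like at the close of the stretch? The point at 100% of the stretch of the path in which the bonds change has an electronic energy at B3LYP-D3(BJ)/def2-SVP in the gas phase of 15.1 kcal/mol below the complex of the two partners, with 1.54 Å for C2-C3 (bond order 0.98), 1.59 Å for O6-C5 (0.80). The point at 100% of that stretch is not the path's end: its energy stands 10.1 kcal/mol above the minimum at the product end of the path. The calculation closes on a reaction energy of -25.2 kcal/mol at B3LYP-D3(BJ)/def2-SVP in the gas phase, in electronic energy, between the minima at the two ends of the path.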